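The groups on and next to the reacting atoms can be read from the drawing of the step: `O=c1o[cH:7][cH:1][cH:9][cH:2]1.CO/[CH:8]=[CH:5]/C#N>>CO[C@@H:8]1[C@@H:2]2C(=O)O[C@@H:7]([CH:1]=[CH:9]2)[C@H:5]1C#N`. As drawn, from left to right, this step is a Diels-Alder reaction of a 2-pyrone with an alkene. In `O=c1o[cH:7][cH:1][cH:9][cH:2]1`, C2 is bonded to the carbonyl carbon and C7 to the ring oxygen, with C1 and C9 between them on the other side of the ring; each of these four carbons carries one hydrogen. In `CO/[CH:8]=[CH:5]/C#N`, C8 bears a methoxy group and C5 a cyano group, each carbon with one hydrogen, and the two groups lie trans across the C8-C5 double bond. The product is `CO[C@@H:8]1[C@@H:2]2C(=O)O[C@@H:7]([CH:1]=[CH:9]2)[C@H:5]1C#N`. Two bonds form. C2-C8 forms, linking the carbon beside the carbonyl to the methoxy-bearing carbon. C7-C5 forms, linking the carbon beside the ring oxygen to the cyano-bearing carbon. C8-C5 drops to a single bond. C1-C7 drops to a single bond, C2-C9 drops to a single bond, and C9-C1 rises to a double bond. In the product, C2 and C7 are bridgeheads linked by three bridges: the carbonyl carbon with the ring oxygen, C9 with C1, and C8 with C5. C2, C7, C8 and C5 are stereocentres as drawn, each with one hydrogen. One set of geometries, optimised at B3LYP-D3(BJ)/def2-SVP, serves both levels; by reaction energy is meant the difference between the separate, relaxed molecules of the two sides; the comparison is of electronic energies in the gas phase. At M06-2X/def2-TZVP this step's reaction energy is -18.7 kcal/mol; at ωB97M-V/def2-TZVP it is -22.9 kcal/mol; that is a shift of -4.2 kcal/mol. In this class, with 317 steps counted, the median shift is -4.1 kcal/mol, with eight of ten between -4.7 kcal/mol and -3.5 kcal/mol; this step, one of those counted, lies inside that span. Given a further step of the class, take 4.1 kcal/mol off the value at M06-2X/def2-TZVP, and the result estimates its reaction energy at ωB97M-V/def2-TZVP, usually to within 0.6 kcal/mol, as far as that span reaches from the median; it is the shift's spread that the margin measures: how near either level comes to the true value is another matter. This step by the rule: -18.7 kcal/mol less 4.1 kcal/mol comes to -22.8 kcal/mol; the value computed at ωB97M-V/def2-TZVP is -22.9 kcal/mol, a gap of 0.1 kcal/mol, inside the margin.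

How often such an estimate holds was counted on some computed cases of the class; for further cases it may hold less often.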